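The chloro member is `N#C[C:7]#[N+:1][O-:9].O=C1CCC[CH:2]=[C:8]1Cl>>N#C[C:7]1=[N:1][O:9][C@:8]2(Cl)C(=O)CCC[C@H:2]12`. Its alkene partner `O=C1CCC[CH:2]=[C:8]1Cl` is a six-membered ring ketone with a chlorine atom on C8, the alkene carbon bonded to the carbonyl carbon; C2, the other alkene carbon, carries a hydrogen. The methyl member, with `C[C:8]1=[CH:2]CCCC1=O`, has a methyl group on that same C8. The other partner, `N#C[C:7]#[N+:1][O-:9]`, is common to both and has a cyano group on C7. The varied group sits directly on a reacting atom: C7-C2 forms at one alkene carbon and O9-C8 forms at the other, closing a ring of five atoms through C7, N1, O9, C8 and C2. C2-C8 drops to a single bond, and C7-N1 drops from the triple bond as drawn to a double bond. In the product, C8 holds O9, the varied group, the carbonyl carbon and C2.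

The forecaster reasoned that chlorine on C8 would polarise the double bond and make C8 more positive, which would suit attack by the oxygen end of the dipole. The chlorine-bearing alkene should also distort more readily than the methyl-bearing one, and its distortion cost should be the lesser. The forecaster judged that the methyl group would offer no such electronic help. The forecaster concluded that the chloro member should have the lower barrier, and it guessed a size for the gap.

Barriers are counted from the separated molecules; unless something else is named they are given in electronic energy, in the gas phase, at ωB97M-V/def2-TZVP//B3LYP-D3(BJ)/def2-SVP. The blind forecast that the chloro member would have the lower barrier does not hold: the barrier in electronic energy above the separated molecules at ωB97M-V/def2-TZVP//B3LYP-D3(BJ)/def2-SVP in the gas phase for the methyl member, 12.1 kcal/mol, is lower than that for the chloro member, 13.2 kcal/mol. As for the size of the gap, the blind forecast of 1.5 kcal/mol for the gap by which the chloro member would lie below the other, both barriers taken in electronic energy above the separated molecules at ωB97M-V/def2-TZVP//B3LYP-D3(BJ)/def2-SVP in the gas phase, came out 2.6 kcal/mol too large. Between the members, the barrier in electronic energy above the separated molecules at ωB97M-V/def2-TZVP//B3LYP-D3(BJ)/def2-SVP in the gas phase of the chloro member lies 1.1 kcal/mol above that of the methyl member.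

The bond orders are of Wiberg's kind, in the IAO basis, at B3LYP-D3(BJ)/def2-SVP. The transition state is early in both members. The bonds to ask about are O9-C8, at the atom that bears the varied group, and C7-C2 at its neighbour. The two members are about the same in the mean share of their change in bond order that the two forming bonds have made, the share of its change in bond order that C7-C2 has made and the share of its change in bond order that O9-C8 has made, all at the transition state. C7-C2 is further along than O9-C8 at the transition state of the chloro member. For the balance between the two forming bonds, the synchronicity at the transition state of the chloro member, 0.65, is smaller than that at the transition state of the methyl member, 0.73. The step ends in the bicyclic products, and the reaction energy in electronic energy between the separate, relaxed molecules of the two sides at ωB97M-V/def2-TZVP//B3LYP-D3(BJ)/def2-SVP in the gas phase for the methyl member, -48.6 kcal/mol, is lower than that for the chloro member, -47.2 kcal/mol. Finally, the barrier in electronic energy above the separated molecules at B3LYP-D3(BJ)/def2-SVP in the gas phase for the methyl member, 8.2 kcal/mol, and that for the chloro member, 9.0 kcal/mol, are about the same.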